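`C[N:5]=[O:4].O[NH2:3]`

I start with what is drawn. One partner never changes: `C[N:5]=[O:4]`. In it N5 carries a methyl group and a double bond to O4. The other partner brings N3, and N3 brings H3. The group on N3 is the one thing that varies.

I go through that group member by member. In `[NH2:3]O` N3 carries a hydroxy group, and its oxygen sits directly on the reacting nitrogen. In `C=C[NH2:3]` N3 sits on a carbon of a carbon-carbon double bond, and that double bond has no methyl group. In `C/C=C\[NH2:3]` N3 again sits on a carbon of a double bond, and one methyl group stands on the far alkene carbon. In `C/C=C(/C)[NH2:3]` there are two methyl groups on the double bond: one on the carbon that holds N3, and one on the far alkene carbon.

That gives me two groups as drawn. One member has oxygen on N3. Three members have carbon on N3, and those three differ in their count of methyl groups: none, one, two.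

Now the bonds. I write out one member: `C[N:5]=[O:4].C=C[NH2:3]>>C=C[NH:3][N:5](C)[OH:4]`. The change at the reacting atoms is the same in all four members. N5-N3 forms. O4-H3 forms. N3-H3 breaks. N5-O4 drops to a single bond. Two bonds form and one breaks, all in one step. The atoms N3, H3, O4 and N5 make a ring of four atoms at the transition state. The vinyl member ends as `C=C[NH:3][N:5](C)[OH:4]`, where N5 holds its methyl group, N3 and a hydroxy group.

What might one have guessed from these drawings alone? The forecaster reasoned that the barrier would depend on how available the lone pair on N3 is and how much surrounds N3 in the tight ring. It reasoned that the hydroxy nitrogen would keep its lone pair out of any double bond. It argued that the oxygen lone pairs next door would push that nitrogen lone pair up and make it eager to attack. The forecaster expected the small hydroxy member to have the lowest barrier by a clear margin.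

The forecaster reasoned that the other three would share the nitrogen lone pair with the double bond and would need a higher barrier for that. It judged that the vinyl group would get in the way of N5 the least and should come next. The forecaster thought that the methyl group of the prop-1-enyl (cis) member would intrude where N5 and O4 must sit and would raise the barrier somewhat. The forecaster expected the but-2-en-2-yl member to be the highest because it would have methyl groups on both alkene carbons. It reasoned, mistakenly, that the lone pair would also be pushed further into the double bond in that member; methyl groups are electron donors and, if anything, make the double bond a poorer acceptor of that lone pair.

I have the forecast in hand. Energies come next. Unless something else is named, an energy here is an electronic energy at ωB97M-V/def2-TZVP on geometries from B3LYP-D3(BJ)/def2-SVP in the gas phase, and a barrier is counted from the complex of the two partners.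

The blind forecast that the barriers would rise in the order the hydroxy member, the vinyl member, the prop-1-enyl (cis) member and the but-2-en-2-yl member does not hold: in rising order of the barrier in electronic energy above the complex of the two partners at ωB97M-V/def2-TZVP//B3LYP-D3(BJ)/def2-SVP in the gas phase: the hydroxy member, 39.4 kcal/mol; the but-2-en-2-yl member, 42.5 kcal/mol; the prop-1-enyl (cis) member, 44.1 kcal/mol; the vinyl member, 45.4 kcal/mol.

Across the four I read a range of 6.0 kcal/mol between the lowest and the highest value of the barrier in electronic energy above the complex of the two partners at ωB97M-V/def2-TZVP//B3LYP-D3(BJ)/def2-SVP in the gas phase in the series.

I take one quantity at a time. What about the energy of the whole step? In rising order of the reaction energy in electronic energy between the minima at the two ends of the path at ωB97M-V/def2-TZVP//B3LYP-D3(BJ)/def2-SVP in the gas phase: the hydroxy member, -3.4 kcal/mol; the prop-1-enyl (cis) member, -1.6 kcal/mol, and the vinyl member, -1.5 kcal/mol, and the but-2-en-2-yl member, -1.3 kcal/mol, about the same.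

Now I turn to the bonds at the saddle point. By bond order is meant the Wiberg bond order in the IAO basis, at B3LYP-D3(BJ)/def2-SVP.

Where on the path does the saddle point sit? The transition state is central in all four members.

I want the progress of the bonds for each member. On average the three forming and breaking bonds stand at 52% of their change in bond order at the transition state of the hydroxy member, and on average the three forming and breaking bonds stand at 48% of their change in bond order at the transition state of the but-2-en-2-yl member. Beside these stand the other two: on average the three forming and breaking bonds stand at 47% of their change in bond order at the transition state of the prop-1-enyl (cis) member, and on average the three forming and breaking bonds stand at 47% of their change in bond order at the transition state of the vinyl member.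

I open up two members, one from each group as drawn. At the transition state of the hydroxy member, N5-N3 is further along than O4-H3, and N3-H3 and O4-H3 are about equally far along at the transition state of the hydroxy member. Now the carbon group. N5-N3 is further along than O4-H3 at the transition state of the vinyl member, and N3-H3 and O4-H3 are about equally far along at the transition state of the vinyl member.

How evenly do the three bonds change in each member? In rising order of the synchronicity at the transition state: the hydroxy member, 0.60; the but-2-en-2-yl member, 0.67, and the prop-1-enyl (cis) member, 0.70, and the vinyl member, 0.71, about the same.

That leaves the geometry of the four-atom ring. I begin with the new bond between the two nitrogens. In rising order of the length of N5-N3 at the transition state: the hydroxy member, 1.47 Å; the but-2-en-2-yl member, 1.57 Å; the prop-1-enyl (cis) member, 1.62 Å, and the vinyl member, 1.62 Å, about the same.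

Does the N5-N3 distance at the transition state go along with the barrier?

Among the four members, in every pair that differs in both, the lower barrier in electronic energy above the complex of the two partners at ωB97M-V/def2-TZVP//B3LYP-D3(BJ)/def2-SVP in the gas phase goes with the shorter N5-N3 distance at the transition state; in one further pair the barrier differs though that distance does not.

The next distance to read is O4-H3. I take the members in pairs. The optimised structures have O4-H3 at 1.53 Å at the transition state of the hydroxy member and O4-H3 at 1.48 Å at the transition state of the but-2-en-2-yl member. Beside them stand O4-H3 at 1.45 Å at the transition state of the prop-1-enyl (cis) member and O4-H3 at 1.44 Å at the transition state of the vinyl member.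

And does the O4-H3 distance at the transition state go along with the barrier?

Among the four members, in every pair that differs in both, the lower barrier in electronic energy above the complex of the two partners at ωB97M-V/def2-TZVP//B3LYP-D3(BJ)/def2-SVP in the gas phase goes with the longer O4-H3 distance at the transition state; in two further pairs the barrier differs though that distance does not.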